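What sits at the reacting atoms in `C/[N:8]=[N+:4](\C)[N-:5]C(=O)C(F)(F)F.c1csc([C:2]#[CH:6])c1>>C[N:8]1[N:4](C)[N:5](C(=O)C(F)(F)F)[C:2](c2cccs2)=[CH:6]1`? In the left-hand molecule, three nitrogens stand in a chain. N8 carries a methyl group and is joined by a double bond to N4, which carries another methyl group and the formal positive charge. N5, joined to N4 by a single bond, carries the formal negative charge and a trifluoroacetyl group, bound through its carbonyl carbon. In the other molecule, C2 and C6 share a triple bond. C2 carries a thiophene ring, bound through the ring carbon next to sulfur, and C6 carries one hydrogen.

As drawn, from left to right, this step is a 1,3-dipolar cycloaddition of an azimine to an alkyne.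

Which atoms become bonded? At one end of the nitrogen chain, the bond N8-C6 forms, joining the nitrogen with the methyl group to the alkyne carbon with the hydrogen. At the other end, the bond N5-C2 forms, joining the nitrogen with the trifluoroacetyl group to the carbon with the thiophene ring. Two bonds form, and the structures as drawn show none that breaks.

What becomes of the multiple bonds? N8-N4 drops to a single bond. C6-C2, a triple bond in the alkyne, is a double bond in the product.

What is new in the product? A five-membered ring of N8, N4, N5, C2 and C6 has closed. N4 and N5 have lost their formal charges, and every ring atom keeps the group or hydrogen it carried.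

The geometries come from B3LYP-D3(BJ)/def2-SVP; the barriers, electronic energies in the gas phase, count from the separated molecules. This step's barrier reads 14.9 kcal/mol at M06-2X/def2-TZVP and 13.1 kcal/mol at ωB97M-V/def2-TZVP, a move by -1.8 kcal/mol. The 255 steps of its class computed alike show -0.9 kcal/mol in the median for that change, eight of ten between -1.7 kcal/mol and -0.2 kcal/mol: this step lies under the lower end of that span. In eight of ten or more of these steps the class's median, added to the barrier at M06-2X/def2-TZVP, gave the barrier at ωB97M-V/def2-TZVP to within 0.8 kcal/mol: on a next step of the class computed alike allow for that much. Tried on this step: 14.0 kcal/mol expected, 13.1 kcal/mol found at ωB97M-V/def2-TZVP: off by 0.9 kcal/mol, outside the allowance.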